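What does the forecaster have on the board? It has the structures and the bonds that change, and it has no number from the calculation. We write the step as drawn: `C1CC[C@]2([C@@H](C1(C)C)CC[C@@H]([C@@H]2CC=C(C=O)C=O)[CH:5]=[O:2])C.O1CC[C:4]([N:10]2CCC[C@H]2[C:7]([OH:9])=O)=[CH:6]C1>>[O-:9][C:7]([C@@H]1CCC/[N+:10]1=[C:4]1/[C@H:6](COCC1)[C@H:5]([OH:2])[C@H]1CC[C@@H]2C(CCC[C@@]2([C@H]1CC=C(C=O)C=O)C)(C)C)=O`. The step is an addition of a proline enamine to an aldehyde.

Let us read the drawing slowly. In the substrate C5 is an aldehyde carbon, double bonded to O2, and the two further aldehyde groups on the side chain take no part in the drawn changes. In the pyranone proline enamine C4 and C6 share a double bond, N10 sits on C4, and the acid group on the proline ring carries H9 on O9. Across the arrow two bonds form, C5-C6 and O2-H9, and H9-O9 breaks. C4-C6 turns into a single bond, N10-C4 rises to a double bond, and C5-O2 falls to a single bond. In the product N10 bears a positive charge and O9 a negative one.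

Now we follow the forecaster's thinking. The forecaster reasoned that C6 would attack C5 while the acid delivers H9 to O2. It reasoned that a bare alkoxide would be too costly. The forecaster pictured the proton transfer coupled to the bond formation. H9 should be shared at the transition state, near the midpoint or a little closer to O9, and H9-O9 should be stretched beyond a normal hydroxyl length. The forecaster argued that charge build-up would force substantial bonding between C5 and C6 before the proton moves. The forecaster expected some extra cost from the substitution at C5 and C6. It reasoned that the built-in acid catalysis would keep the barrier down.

Now we turn to the calculation. OrbMol v2 (a neural network potential) produced geometries and energies. Counting starts at the complex of the two partners, in gas-phase electronic energy, save where noted.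

We begin with the energy balance of the step: we write down a reaction energy of 1.5 kcal/mol, between the two end minima. And the height of the saddle point? The calculation arrives at a 17.9 kcal/mol barrier. The blind guess of 13.0 kcal/mol for the barrier came out 4.9 kcal/mol too low. One starting conformer lies behind the barrier.

Next comes the contact between the two carbons. The optimised saddle point shows C5-C6 of length 1.99 Å in the transition state. The forecast of 2.00 Å for C5-C6 lay 0.01 Å too long. In the product we find a C5-C6 separation of 1.58 Å at the product end of the path.

How far have the bonds around that contact changed? Bond orders are Wiberg's, computed with GFN2-xTB. At the transition state we write a bond order of 0.43 for C5-C6 at the saddle on the board. Around it stand a bond order of 1.34 for C4-C6, a bond order of 1.37 for N10-C4 and a bond order of 1.43 for C5-O2.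

Last, we come to the proton and the acid group. Here the saddle point carries a bond order of 0.18 for O2-H9, a bond order of 0.66 for H9-O9 and a bond order of 1.25 for O9-C7. For the distances we want the two pictures on either side as well. The acid of the reactant has an H9-O9 distance of 0.98 Å in the path's first minimum, and the new hydroxyl of the product has O2-H9 at 0.99 Å in the path's last minimum. Between those two pictures, the saddle point shows an O2-H9 length of 1.44 Å at the saddle and H9-O9 at 1.04 Å at the saddle. The forecast of 1.18 Å for H9-O9 lay 0.14 Å too long. The potential aims to copy ωB97M-V/def2-TZVPD. A shift fitted to DFT on related steps lowered the energy of the saddle point by three tenths of a kcal/mol.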